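Question: for the step `CC/[C:1](=[CH:8]\COC[CH:5]=[CH2:2])[CH:6]=[CH2:7]>>CC[C:1]1=[CH:6][CH2:7][CH2:2][C@@H:5]2COC[C@H:8]21`, what barrier and what reaction energy does each level of theory give, and how far does each barrier lie from the barrier at the level of the optimised geometries?

Two new carbon-carbon bonds have to be made, C8-C5 and C7-C2, and the drawing shows no bond that breaks. The reactant has three double bonds: C8-C1 drops to a single bond, C6-C7 drops to a single bond, and C5-C2 drops to a single bond, while C1-C6 rises to a double bond. As drawn, from left to right, this step is an intramolecular Diels-Alder reaction.

The diene runs C7, C6, C1, C8, with the ethyl group on C1. A chain of a methylene group, the ether oxygen and a second methylene group ties C8 to C5, the inner carbon of the alkene. The product has a six-membered carbon ring fused to a five-membered ring that holds the oxygen. The saddle point and the minima on both sides were optimised at B3LYP-D3(BJ)/def2-SVP, and at that saddle point the ring fusion is trans.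

How high is the saddle point above the reactant, and what reaction energy goes with the step? Unless something else is named, an energy here is an electronic energy at B3LYP-D3(BJ)/def2-SVP in the gas phase and a barrier is counted from the reactant at its lowest located minimum. The calculation finds a barrier of 22.1 kcal/mol at B3LYP-D3(BJ)/def2-SVP in the gas phase, in electronic energy, above the reactant at its lowest located minimum. For the whole step it returns a reaction energy of -35.5 kcal/mol at B3LYP-D3(BJ)/def2-SVP in the gas phase, in electronic energy, between the reactant and the product, each at its lowest located minimum.

What do other levels give on these same structures? Each of them is a single point on the structures already optimised. The first keeps the basis set and takes another functional, and it yields a barrier of 19.7 kcal/mol at PBE0-D3(BJ)/def2-SVP//B3LYP-D3(BJ)/def2-SVP in the gas phase, in electronic energy, above the reactant at its lowest located minimum. The step itself comes out with a reaction energy of -46.4 kcal/mol at PBE0-D3(BJ)/def2-SVP//B3LYP-D3(BJ)/def2-SVP in the gas phase, in electronic energy, between the reactant and the product, each at its lowest located minimum. How far apart do these two barriers lie? From B3LYP-D3(BJ)/def2-SVP to PBE0-D3(BJ)/def2-SVP//B3LYP-D3(BJ)/def2-SVP the barrier, counted from the reactant at its lowest located minimum, falls by 2.4 kcal/mol; both barriers are in electronic energy in the gas phase.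

The next two single points each bring a functional and a basis set of their own. The first of them arrives at a barrier of 25.6 kcal/mol at M06-2X/6-311+G(d,p)//B3LYP-D3(BJ)/def2-SVP in the gas phase, in electronic energy, above the reactant at its lowest located minimum. Its figure for the step is a reaction energy of -36.6 kcal/mol at M06-2X/6-311+G(d,p)//B3LYP-D3(BJ)/def2-SVP in the gas phase, in electronic energy, between the reactant and the product, each at its lowest located minimum. And the distance between the barriers? From B3LYP-D3(BJ)/def2-SVP to M06-2X/6-311+G(d,p)//B3LYP-D3(BJ)/def2-SVP the barrier, counted from the reactant at its lowest located minimum, rises by 3.5 kcal/mol; both barriers are in electronic energy in the gas phase.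

The remaining single point comes to a barrier of 26.5 kcal/mol at ωB97M-V/def2-TZVP//B3LYP-D3(BJ)/def2-SVP in the gas phase, in electronic energy, above the reactant at its lowest located minimum. For the step as a whole it has a reaction energy of -38.4 kcal/mol at ωB97M-V/def2-TZVP//B3LYP-D3(BJ)/def2-SVP in the gas phase, in electronic energy, between the reactant and the product, each at its lowest located minimum. What shift belongs to this last barrier? From B3LYP-D3(BJ)/def2-SVP to ωB97M-V/def2-TZVP//B3LYP-D3(BJ)/def2-SVP the barrier, counted from the reactant at its lowest located minimum, rises by 4.4 kcal/mol; both barriers are in electronic energy in the gas phase.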